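How far along its path does the saddle point lie when this step runs from left to right: `Clc1ccc([C@@H:5]2[CH:2]=[CH:3][O:6]2)cc1>>Clc1ccc(/[CH:5]=[CH:2]/[CH:3]=[O:6])cc1`?

Start with the bonds that have to change, and read them straight off the labels. O6-C5 breaks. C2-C5 rises to a double bond. O6-C3 rises to a double bond. C3-C2 drops to a single bond. That is the whole list: one bond is lost, three bonds change their order, and all the other links between the atoms stay as they are.

Now look at the two molecules. On the left stands a small ring of four members, three carbons and one oxygen, with a para-chlorophenyl group attached to it. On the right stands an open chain, an unsaturated aldehyde that carries the same aryl group at its other end. Both sides hold the same atoms, so the reactant and the product are isomers.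

The step drawn here, read from left to right, is a four-electron ring opening of a 2H-oxete.

Let us walk round the ring of the reactant, atom by atom. C5 is its saturated carbon: it is bonded to O6 and to C2, and it carries one hydrogen and the aryl group, with the chlorine on the aryl carbon opposite the one attached to C5. The drawing gives C5 a defined configuration. C2 and C3 are the two carbons of the ring's double bond, and each carries one hydrogen. C3 is also bonded to O6, and O6 carries nothing beyond its two ring carbons.

Now take the link between O6 and C5 away and read the chain that remains: O6, C3, C2, C5, in that order. O6 is the carbonyl oxygen of the product. C3 is the aldehyde carbon and still carries its hydrogen. C2 and C5 are the two alkene carbons, each with its hydrogen, and the drawing places the aryl group on C5 and the aldehyde carbon on C2 trans to each other across that double bond. The aryl group stays on C5 from one end of the step to the other.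

Energies are electronic, at B3LYP-D3(BJ)/def2-SVP in the gas phase, counted from the minimum at the reactant end of the path; how far a bond has come means the share made of its change in Wiberg bond order between the path's two ends. 16.3 kcal/mol is the barrier, -33.3 kcal/mol the reaction energy. At the saddle point O6-C5 measures 1.97 Å (bond order 0.50). 48%: so far the breaking bond has come at the saddle point; over 209 steps of the class, computed alike, the median is 48%, and the middle eight tenths run from 45% to 57%: this step lies inside that span. Halved at the median of their reaction energies, -27.6 kcal/mol, these steps show a median of 48% at the saddle points of the more downhill half and of 50% in the other half: 2 points apart, the more downhill half the less far along, but step by step the tie is weak (a correlation of +0.23 between reaction energy and progress; under +0.50): in this class the two halves do not part clearly; this step is of the more downhill half. Three classes computed alike, in the order of their median reaction energies, each with that median and with the median of how far the bonds have come at its saddle points: 67 steps of the kind a diimide reduction of an alkyne: -89.5 kcal/mol, 15%; this step's own class, 209 steps: -27.6 kcal/mol, 48%; 34 steps of the kind a Nazarov cyclisation: -2.8 kcal/mol, 45%. In this step's class the bonds have come within 9 points of the class's median in eight of ten or more of the steps: so much to allow for on a next step of the class.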